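`O=[C:6]=[C:2](Cl)Cl.C[C:5]#[C:9]c1ccoc1`

Both reactions keep the ketene `O=[C:6]=[C:2](Cl)Cl`, and both alkynes carry a methyl group on C5. In each, C6, the carbonyl carbon of the ketene, bonds to C9, and C2, the carbon with both chlorines, bonds to C5. The 3-furyl member as drawn: `O=[C:6]=[C:2](Cl)Cl.C[C:5]#[C:9]c1ccoc1>>C[C:5]1=[C:9](c2ccoc2)[C:6](=O)[C:2]1(Cl)Cl`. The acetoxymethyl member starts from `CC(=O)OC[C:9]#[C:5]C` and ends at `CC(=O)OC[C:9]1=[C:5](C)[C:2](Cl)(Cl)[C:6]1=O`. Each product holds a four-membered ring with the carbonyl in it. Reading the drawings, C2-C6 drops to a single bond, and the triple bond C9-C5 ends up as a ring double bond.

One thing is changed: the group on C9. C9 is itself an atom that gains a bond, so the change sits directly on a reacting atom. In one member a ring carbon of the furan is attached there; in the other, the methylene carbon of the acetoxymethyl group. C5 is next to it, and it keeps its methyl group in both.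

Open questions for later me. What does this swap do to the barrier? How far has C6-C9, the bond made at the changed carbon, come compared with C2-C5? What charge does C9 carry at the saddle point? And where does each step end?

Conventions: the setting, unless another is named: electronic energy, ωB97M-V/def2-TZVP//B3LYP-D3(BJ)/def2-SVP, the gas phase, with a barrier measured from the separated molecules.

The barrier question comes straight from the calculation: going from the 3-furyl member to the acetoxymethyl member lowers the barrier in electronic energy above the separated molecules at ωB97M-V/def2-TZVP//B3LYP-D3(BJ)/def2-SVP in the gas phase by 2.6 kcal/mol, from 14.6 kcal/mol to 12.0 kcal/mol.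

Now the two transition states, one bond at a time. The charges are IAO charges and the bond orders are of Wiberg's kind, in the IAO basis, at B3LYP-D3(BJ)/def2-SVP. C6-C9 touches the changed carbon, and C2-C5 is the other new bond, one atom along. Which of the two has come further in each member? At the transition state of the 3-furyl member, C6-C9 is further along than C2-C5, and at the transition state of the acetoxymethyl member, C6-C9 is further along than C2-C5.

How far has the pair come as a mean? The mean share of their change in bond order that the two forming bonds have made at the transition state of the 3-furyl member, 34%, is larger than that at the transition state of the acetoxymethyl member, 26%. For the position on the path, the transition state is early in both members.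

Back to the atom that carries the change. The calculation has a charge of -0.01 e on C9 at the transition state of the 3-furyl member, beside a charge of -0.03 e on C9 at the transition state of the acetoxymethyl member.

What about the other reacting carbons, and how evenly do the bonds change? The two members are about the same in the charge on C2, the charge on C6, the charge on C5 and the synchronicity, all at the transition state.

Where does each step end? The reaction energy in electronic energy between the separate, relaxed molecules of the two sides at ωB97M-V/def2-TZVP//B3LYP-D3(BJ)/def2-SVP in the gas phase for the 3-furyl member, -59.5 kcal/mol, and that for the acetoxymethyl member, -60.0 kcal/mol, are about the same.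

For a second look at the barriers, the barrier in electronic energy above the separated molecules at B3LYP-D3(BJ)/def2-SVP in the gas phase for the 3-furyl member, 8.2 kcal/mol, is higher than that for the acetoxymethyl member, 6.5 kcal/mol.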